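A: The first look goes to the two structures: `C[C:5](=[CH2:3])[O:9][CH2:4]/[CH:6]=[CH:7]/c1cc(F)cc(F)c1>>C[C:5]([CH2:3][C@@H:7](c1cc(F)cc(F)c1)[CH:6]=[CH2:4])=[O:9]`.

B: And the forecaster's first thought?

A: The forecaster thought of six atoms in a cyclic array.

B: Read me the drawing.

A: O9 is bonded to C5 and to C4. C5 carries a methyl group and the methylene end C3. C4 is joined to C6, C6 is double-bonded to C7, and C7 carries the difluorophenyl ring. C3-C7 forms and O9-C4 breaks. C5-O9 rises to a double bond and C3-C5 drops to a single bond. C4-C6 rises to a double bond and C6-C7 drops to a single bond.

A: The step drawn here, read from left to right, is a Claisen-type [3,3]-sigmatropic rearrangement of an allyl vinyl or allyl aryl ether, sulfide or amine.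

B: What did the forecaster make of the substituents?

A: The forecaster reasoned that the methyl group on C5 would act as a donor and mildly speed the step. The forecaster argued that the aryl group on C7 should stabilize partial radical or cationic character as the carbon-oxygen bond loosened.

B: And the fluorines?

A: The forecaster judged them withdrawing but expected a modest effect from their meta positions. The forecaster expected a strongly exergonic step, with a ketone gained and a styrene conjugation lost. It concluded that this drive and the substituents should put the barrier somewhat below that of unsubstituted allyl vinyl ethers.

B: And the geometry?

A: The forecaster pictured a loose transition state. It expected the breaking carbon-oxygen bond to be stretched considerably and the forming carbon-carbon bond to stay long. The forecaster reasoned that the aryl group should stabilize charge at C7 and let the bond breaking run slightly ahead. It concluded that the transition state should lie roughly midway between reactant and product, a central one.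

B: Now the calculation. What does the top of the path look like?

A: The reacting atoms form a ring of six atoms, in a chair.

B: Take the bond that breaks.

A: The path opens with an O9-C4 distance of 1.42 Å at the reactant end of the path and reaches an O9-C4 distance of 1.96 Å at the transition state. The forecast of 1.95 Å for O9-C4 was 0.01 Å too short, which counts as a hit.

B: And the bond that forms?

A: The new bond ends with a C3-C7 distance of 1.55 Å at the product end of the path, and the structure at the top carries a C3-C7 distance of 2.36 Å at the transition state. The forecast of 2.25 Å for C3-C7 was 0.11 Å too short, which counts as a hit.

B: How far have those two come?

A: By bond order is meant the Wiberg bond order in the IAO basis, by charge the IAO charge, at B3LYP-D3(BJ)/def2-SVP. O9-C4 has made 58% of its change in bond order at the transition state, and C3-C7 has made 31% of its change in bond order. On average the two forming and breaking bonds stand at 44% of their change in bond order. The blind forecast that the transition state would be central holds: this is a central transition state.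

B: Which of the two moves first?

A: Along the path O9-C4 changes before C3-C7. Along the path the bonds change in one stage. The structure at the top has a synchronicity of 0.70 at the transition state.

B: And the bonds around the ring?

A: The calculation puts C5-O9 with a bond order of 1.38 at the transition state and C4-C6 with a bond order of 1.43. Beside them stand C3-C5 with a bond order of 1.47 and C6-C7 with a bond order of 1.45.

B: What about the charges on the atoms of the breaking bond?

A: On the oxygen the path has -0.35 e on O9 at the reactant end of the path and then -0.43 e on O9 at the transition state. The carbon it parts from has -0.04 e on C4 at the reactant end of the path and then -0.13 e on C4 at the transition state.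

B: Now the energies.

A: Unless something else is named, an energy here is a free energy (low modes after Grimme, 1 M) at ωB97M-V/def2-TZVP on geometries from B3LYP-D3(BJ)/def2-SVP in the gas phase, and a barrier is counted from the reactant at its lowest located minimum. The whole step comes to a -17.2 kcal/mol reaction energy in free energy (low modes after Grimme, 1 M) between the separate, relaxed molecules of the two sides at ωB97M-V/def2-TZVP//B3LYP-D3(BJ)/def2-SVP in the gas phase.

B: How high is the climb?

A: The calculation gives a 32.3 kcal/mol barrier in free energy (low modes after Grimme, 1 M) above the reactant at its lowest located minimum at ωB97M-V/def2-TZVP//B3LYP-D3(BJ)/def2-SVP in the gas phase. The blind forecast of 27.0 kcal/mol for the barrier in free energy (low modes after Grimme, 1 M) above the reactant at its lowest located minimum at ωB97M-V/def2-TZVP//B3LYP-D3(BJ)/def2-SVP in the gas phase was 5.3 kcal/mol too low.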